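`[CH:3]#[N+:4][NH-:7].CC(=O)OC[C:8]1=[CH:9]CCCC1`

Let us start with what is drawn on the board. The small partner is a chain of three atoms: C3 carries one hydrogen and is triply bonded to N4, which has a formal positive charge, and N7 on the other side of N4 carries one hydrogen and a formal negative charge. The other partner is a six-membered carbocycle with one ring double bond, C8 to C9. C9 carries one hydrogen. C8 carries no hydrogen; it holds a methylene that leads through oxygen to an acetate ester group.

The whole change reads `[CH:3]#[N+:4][NH-:7].CC(=O)OC[C:8]1=[CH:9]CCCC1>>CC(=O)OC[C@:8]12CCCC[C@H:9]1[CH:3]=[N:4][NH:7]2`.

As drawn, from left to right, this step is a 1,3-dipolar cycloaddition of a nitrile imine to an alkene.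

Two bonds form, C3-C9 and N7-C8, C9-C8 drops to a single bond, and C3-N4 drops from a triple to a double bond. At the saddle point the reacting atoms C3, N4, N7, C8 and C9 form a ring of five atoms. We take that saddle point and the minima on both sides as optimised at B3LYP-D3(BJ)/def2-SVP in the gas phase; every other level here is a single point on those geometries.

How high is the barrier at each level? And how far apart do the levels put it?

Energies are given in electronic energy at B3LYP-D3(BJ)/def2-SVP in the gas phase and a barrier is counted from the separated molecules, unless something else is named. Our starting number is a barrier that comes to 4.0 kcal/mol above the separated molecules, in electronic energy at B3LYP-D3(BJ)/def2-SVP in the gas phase. Next on the board we write a barrier that comes to 12.9 kcal/mol above the separated molecules, in electronic energy at B3LYP/6-31G(d)//B3LYP-D3(BJ)/def2-SVP in the gas phase. Beside it goes a barrier that comes to 3.8 kcal/mol above the separated molecules, in electronic energy at PBE0-D3(BJ)/def2-SVP//B3LYP-D3(BJ)/def2-SVP in the gas phase. Then comes a barrier that comes to 9.1 kcal/mol above the separated molecules, in electronic energy at ωB97M-V/def2-TZVP//B3LYP-D3(BJ)/def2-SVP in the gas phase. The last two levels carry one functional name and two basis sets, and the calculation has a barrier that comes to 9.2 kcal/mol above the separated molecules, in electronic energy at ωB97X-D/6-311+G(d,p)//B3LYP-D3(BJ)/def2-SVP in the gas phase. With the other basis set we note a barrier that comes to 11.6 kcal/mol above the separated molecules, in electronic energy at ωB97X-D/def2-TZVP//B3LYP-D3(BJ)/def2-SVP in the gas phase.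

Now the two ends of the path: what does the reaction energy come to? We begin with a reaction energy that comes to -63.4 kcal/mol between the separate, relaxed molecules of the two sides, in electronic energy at B3LYP-D3(BJ)/def2-SVP in the gas phase. The next entry is a reaction energy that comes to -55.2 kcal/mol between the separate, relaxed molecules of the two sides, in electronic energy at B3LYP/6-31G(d)//B3LYP-D3(BJ)/def2-SVP in the gas phase. Then we have a reaction energy that comes to -72.2 kcal/mol between the separate, relaxed molecules of the two sides, in electronic energy at PBE0-D3(BJ)/def2-SVP//B3LYP-D3(BJ)/def2-SVP in the gas phase. The column continues with a reaction energy that comes to -68.2 kcal/mol between the separate, relaxed molecules of the two sides, in electronic energy at ωB97M-V/def2-TZVP//B3LYP-D3(BJ)/def2-SVP in the gas phase. Its last two entries are a reaction energy that comes to -68.1 kcal/mol between the separate, relaxed molecules of the two sides, in electronic energy at ωB97X-D/6-311+G(d,p)//B3LYP-D3(BJ)/def2-SVP in the gas phase, and a reaction energy that comes to -64.8 kcal/mol between the separate, relaxed molecules of the two sides, in electronic energy at ωB97X-D/def2-TZVP//B3LYP-D3(BJ)/def2-SVP in the gas phase.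

Let us return to the barrier and set each level against the level of the geometry, in the same order. To begin, in electronic energy in the gas phase, the change from B3LYP-D3(BJ)/def2-SVP to B3LYP/6-31G(d)//B3LYP-D3(BJ)/def2-SVP raises the barrier, counted from the separated molecules, by 8.9 kcal/mol. Going on down the board, in electronic energy in the gas phase, the change from B3LYP-D3(BJ)/def2-SVP to PBE0-D3(BJ)/def2-SVP//B3LYP-D3(BJ)/def2-SVP moves the barrier, counted from the separated molecules, by 0.2 kcal/mol: the two values count as about the same. The next line on the board says that in electronic energy in the gas phase, the change from B3LYP-D3(BJ)/def2-SVP to ωB97M-V/def2-TZVP//B3LYP-D3(BJ)/def2-SVP raises the barrier, counted from the separated molecules, by 5.1 kcal/mol. For the pair with the shared functional name, in electronic energy in the gas phase, the change from B3LYP-D3(BJ)/def2-SVP to ωB97X-D/6-311+G(d,p)//B3LYP-D3(BJ)/def2-SVP raises the barrier, counted from the separated molecules, by 5.2 kcal/mol. And with the second basis set of that pair, in electronic energy in the gas phase, the change from B3LYP-D3(BJ)/def2-SVP to ωB97X-D/def2-TZVP//B3LYP-D3(BJ)/def2-SVP raises the barrier, counted from the separated molecules, by 7.6 kcal/mol.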